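Start with what is drawn. The reactant `C[C:1](=[O:7])[CH:4](C)[N:2]=O` is a ketone. C1 is the carbonyl carbon, it carries a methyl group and is double-bonded to O7. Next to it sits C4, which bears one hydrogen, a methyl group and the nitroso group, attached through N2. The product `C/[C:1]([O:7][N:2]=O)=[CH:4]/C` has the nitroso group on oxygen. To get there, C4-N2 breaks and N2-O7 forms. In the drawn structures C4-C1 rises to a double bond, and C1-O7 drops to a single bond. The reacting atoms C1, O7, N2 and C4 form a ring of four atoms at the transition state, so the nitroso group moves across the three-atom unit of C4, C1 and O7.

What would one expect from these structures alone? The forecaster reasoned that a four-membered cyclic arrangement is a poor one for both bonds to change to the same degree. It reasoned that the carbon-nitrogen bond is weak and should stretch before the nitrogen finds the oxygen. The new nitrogen-oxygen bond should begin to close only once the old bond is largely gone, so the forecaster pictured a breaking stage and then a forming stage through a single transition state. The forecaster judged the product to lie above the reactant, so the transition state should be late. The barrier was expected to be close to the strength of the carbon-nitrogen bond itself, with some relief expected from the incipient nitrogen-oxygen contact.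

Now follow the path from the reactant end. Two conventions come in here. For the energies, energies are given in electronic energy at B3LYP-D3(BJ)/def2-SVP in the gas phase, unless something else is named, and a barrier is counted from the minimum at the reactant end of the path. For the bonds, the charges are IAO charges and the bond orders are of Wiberg's kind, in the IAO basis.

The place to look is the nitroso nitrogen, between the carbon it leaves and the oxygen it goes to. 25% into the stretch of the path in which the bonds change, the electronic energy at B3LYP-D3(BJ)/def2-SVP in the gas phase stands at 23.5 kcal/mol above the minimum at the reactant end of the path; N2-O7 is 2.36 Å long (bond order 0.15), C4-N2 is 2.08 Å long (0.54).

Where is the top of the climb? The transition state comes at 52% of the stretch of the path in which the bonds change. On its position: the blind forecast that the transition state would be late does not hold: judged by how far the bond changes have come, the transition state is central. The climb itself comes out as a 30.3 kcal/mol barrier in electronic energy above the minimum at the reactant end of the path at B3LYP-D3(BJ)/def2-SVP in the gas phase. On the same geometries, the second method gives a 37.5 kcal/mol barrier in electronic energy above the minimum at the reactant end of the path at ωB97M-V/def2-TZVP//B3LYP-D3(BJ)/def2-SVP in the gas phase. As for the height, the blind forecast of 38.0 kcal/mol for the barrier in electronic energy above the minimum at the reactant end of the path at B3LYP-D3(BJ)/def2-SVP in the gas phase came out 7.7 kcal/mol too high.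

Do the two bonds to N2 change as a pair or in turn? C4-N2 is half changed at 29% of the stretch of the path in which the bonds change. N2-O7 is half changed at 58% of that stretch. Now the sequence. The blind forecast that C4-N2 would change before N2-O7 along the path holds: along the path C4-N2 changes before N2-O7. The forecast that the path would run in two stages does not hold: the path has a single stage.

What remains is the product end of the stretch, where the same two distances around N2 are the thing to check. 100% into the stretch of the path in which the bonds change, the electronic energy at B3LYP-D3(BJ)/def2-SVP in the gas phase stands at 23.3 kcal/mol above the minimum at the reactant end of the path; N2-O7 is 1.51 Å long (bond order 0.88), C4-N2 is 2.95 Å long (0.03).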